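Four bonds must be made or broken in `Fc1cc(F)cc([CH2:5][OH:8])c1.C[N:9]=[CH2:6]>>Fc1cc(F)cc([CH:5]=[O:8])c1.C[NH:9][CH3:6]`: H5-C6 and H8-N9 form, while H5-C5 and O8-H8 break. Read off the drawing, the alcohol `[OH:8][CH2:5]c1cc(F)cc(F)c1` gives up both reacting hydrogens: H5 is bonded to the carbon C5, which carries the ring with its two fluorines, and H8 is bonded to the oxygen O8. The imine `[CH2:6]=[N:9]C` takes them up at its two double-bonded atoms, H5 at the methylene carbon C6 and H8 at the nitrogen N9, which also bears the methyl group. With both hydrogens gone, C5-O8 rises to a double bond in the aldehyde `O=Cc1cc(F)cc(F)c1`; with both in place, C6-N9 drops to a single bond in the amine `CNC`. The step drawn here, read from left to right, is an uncatalysed transfer of two hydrogens from an alcohol to an imine.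

The saddle point of this step and the minima on both sides were optimised at B3LYP-D3(BJ)/def2-SVP in the gas phase; the other two levels, M06-2X/def2-TZVP and ωB97X-D/def2-TZVP, are single points on those structures. How high is the barrier at the level that located the saddle point? What does each single-point level give for that very saddle point? How far does each of those numbers stand from the first, and in which direction? Throughout, read every energy as electronic energy at B3LYP-D3(BJ)/def2-SVP in the gas phase unless the sentence names something else, and every barrier as measured from the separated molecules. The calculation gives the step a 15.4 kcal/mol barrier in electronic energy above the separated molecules at B3LYP-D3(BJ)/def2-SVP in the gas phase. The first single point, taken on the saddle point and the minima from that optimisation, yields a 26.1 kcal/mol barrier in electronic energy above the separated molecules at M06-2X/def2-TZVP//B3LYP-D3(BJ)/def2-SVP in the gas phase. A further single point on those structures returns a 24.1 kcal/mol barrier in electronic energy above the separated molecules at ωB97X-D/def2-TZVP//B3LYP-D3(BJ)/def2-SVP in the gas phase.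

Now the balance between the alcohol and the imine on one side and the aldehyde and the amine on the other. The step carries a reaction energy in electronic energy between the separate, relaxed molecules of the two sides at B3LYP-D3(BJ)/def2-SVP in the gas phase that comes to -11.6 kcal/mol. The next single point brings a reaction energy in electronic energy between the separate, relaxed molecules of the two sides at M06-2X/def2-TZVP//B3LYP-D3(BJ)/def2-SVP in the gas phase that comes to -7.7 kcal/mol. The remaining one brings a reaction energy in electronic energy between the separate, relaxed molecules of the two sides at ωB97X-D/def2-TZVP//B3LYP-D3(BJ)/def2-SVP in the gas phase that comes to -10.2 kcal/mol.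

Now each single-point barrier against the barrier of the optimisation level, in the same order of levels. With B3LYP-D3(BJ)/def2-SVP as the reference, M06-2X/def2-TZVP//B3LYP-D3(BJ)/def2-SVP gives a barrier, counted from the separated molecules, that is 10.7 kcal/mol higher, in electronic energy in the gas phase. For the second single point, with B3LYP-D3(BJ)/def2-SVP as the reference, ωB97X-D/def2-TZVP//B3LYP-D3(BJ)/def2-SVP gives a barrier, counted from the separated molecules, that is 8.7 kcal/mol higher, in electronic energy in the gas phase.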